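Question: how high is the barrier, and what does the transition state look like, when an alkyl azide adds to a doubly methylated alkene to give a ring of five atoms?

The forecaster could see the drawn structures, the list of bonds that change, the method and the medium. It could see no energy, no length and no bond order from the calculation. The structures say this much: partner A is `CC[N:4]=[N+:7]=[N-:3]`, which bears N3, N4 and N7, and partner B is `[CH2:9]=[C:1](C)C`, which bears C1 and C9. In partner A the ethyl group stands on N4, and N3 is the free end of the chain of three nitrogen atoms. In partner B the two methyl groups stand on C1, and C9 is the methylene end. In the product `CC[N:4]1[N:7]=[N:3][CH2:9][C:1]1(C)C` two new bonds are drawn. N4-C1 forms and N3-C9 forms, so a ring of five atoms closes.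

From these structures the forecaster reasoned toward the two lengths. It reasoned that the methyl groups on C1 should push electron density toward C9. The main orbital interaction was expected to run from the filled pi orbital of the alkene to the empty orbital of the azide. The forecaster pictured that interaction as joining C9 and N3, two atoms that carry no further carbon groups. The forecaster therefore expected N3-C9 to be the more advanced of the two forming bonds. N4-C1 was expected to stay long, since in the forecaster's view the ethyl group and the two methyl groups would get in each other's way. As to the look of the saddle point, the forecaster argued that even the closer bond would still be stretched and that the pi bond of the alkene would be only partly broken. The forecaster concluded that the transition state should be called central. For the barrier, the forecaster assumed that simple alkyl azides would add slowly to unactivated alkenes. It reasoned that the help from the methyl groups would be offset by the cost at N4-C1 and by the entropy price of locking two molecules together.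

Now the calculation, beginning with the geometry. In it the path runs in one stage, and the reacting atoms form a ring of five atoms at the saddle point. The optimised saddle point has N4-C1 measuring 2.20 Å at the transition state. For this bond, the forecast of 2.40 Å for N4-C1 is 0.20 Å longer than the calculated value. The other contact appears with N3-C9 measuring 2.12 Å. The forecast of 2.10 Å for N3-C9 is 0.02 Å shorter than the calculated value and counts as a hit.

How far have the bonds come at this point? A word on the scale is needed: bond orders are Wiberg bond orders in the IAO basis and charges are IAO charges, at B3LYP-D3(BJ)/def2-SVP. On that scale N4-C1 has covered 30% of the way to its product bond order at the transition state, and N3-C9 has covered 38% of the way to its product bond order. The alkene keeps a C1-C9 bond order of 1.52. On average the two forming bonds stand at 34% of their change in bond order. On the position of the saddle point along the path, the blind forecast that the transition state would be central does not hold: the saddle point is early.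

What remains is the height of the climb. The convention comes with it: what follows is free energy (harmonic, 1 M) at M06-2X/def2-TZVP on geometries from B3LYP-D3(BJ)/def2-SVP in the gas phase wherever nothing else is named, with each barrier counted from the complex of the two partners. Splitting the electronic energy between the partners shows that the electronic distortion energy of partner B at B3LYP-D3(BJ)/def2-SVP in the gas phase, 8.4 kcal/mol, is smaller than that of partner A, 21.8 kcal/mol. Against this cost stands an electronic interaction energy of -15.7 kcal/mol between the two distorted partners at the transition state at B3LYP-D3(BJ)/def2-SVP in the gas phase. The computed result for the climb itself is a barrier of 31.0 kcal/mol in free energy (harmonic, 1 M) above the complex of the two partners at M06-2X/def2-TZVP//B3LYP-D3(BJ)/def2-SVP in the gas phase. Set against that number, the blind forecast of 26.0 kcal/mol for the barrier in free energy (harmonic, 1 M) above the complex of the two partners at M06-2X/def2-TZVP//B3LYP-D3(BJ)/def2-SVP in the gas phase lies 5.0 kcal/mol under the calculated value.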